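Groups at the reacting atoms, read off the drawing: `CC(C)(C)[S@H+:3][SiH2-:7]>>CC(C)(C)[S:3][SiH3:7]`. As drawn, from left to right, this step is a shift of a hydrogen from sulfur to silicon in the Lewis adduct of a silylene with a single thiol molecule, the second half of the insertion into the S-H bond, computed in the gas phase. On the left, S3 carries a formal positive charge and three partners: H3, Si7 and a carbon bearing three methyl groups. Si7, right next to it, carries a formal negative charge and two hydrogens besides S3. The reactant is neutral overall, with its two opposite charges on adjacent atoms. The S3-H3 bond breaks and the Si7-H3 bond forms, and H3 passes from S3 to Si7. On the right, both formal charges are gone. S3 is a neutral sulfide sulfur with two partners, that carbon and Si7. Si7 holds three hydrogens, the former H3 among them, and S3 as its fourth partner. All barriers rest on electronic energies from B3LYP-D3(BJ)/def2-SVP; a solvent model enters by single points alone, on the geometries optimised in the gas phase; as its zero a barrier has the reactant at its lowest located minimum. For this step the calculation gives a barrier of 18.4 kcal/mol in the gas phase and of 22.6 kcal/mol in a conductor-like polarizable continuum model of acetonitrile, a shift of +4.2 kcal/mol with the change of medium. Across the 141 steps counted in this class, a median shift of +3.7 kcal/mol is found, and a span of +2.8 kcal/mol to +4.6 kcal/mol for eight of ten; this step belongs to those counted and lies within that span. When a further step of the class is taken up, the class's rule gives that step's barrier in the conductor-like model of acetonitrile as the one in the gas phase plus 3.7 kcal/mol, in most cases within 0.9 kcal/mol (so far does the span reach from its median); that margin is on the change of medium alone. With this step's own numbers the rule reads 18.4 kcal/mol plus 3.7 kcal/mol, or 22.1 kcal/mol, and the calculation in the conductor-like model of acetonitrile has 22.6 kcal/mol, a distance of 0.5 kcal/mol, inside the margin; with nothing added the gap would be 4.2 kcal/mol.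

How often such an estimate holds was counted on some computed cases of the class; for further cases it may hold less often.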